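`CC[C:9]#[N+:7][CH2-:2].Fc1cc(F)cc([C:6]#[N:1])c1`

C9-C6 and C2-N1 have to be made in `CC[C:9]#[N+:7][CH2-:2].Fc1cc(F)cc([C:6]#[N:1])c1>>CC[C:9]1=[N:7][CH2:2][N:1]=[C:6]1c1cc(F)cc(F)c1`, while the list of bonds to break is empty. As drawn, from left to right, this step is a 1,3-dipolar cycloaddition of a nitrile ylide to a cyano group.

Left side, two molecules. The nitrile ylide `[CH2-:2][N+:7]#[C:9]CC` reacts at its two ends, C2 and C9. C2 is a methylene end with a formal minus charge, and C9 is the carbon of a triple bond to N7, which carries a formal plus charge. An ethyl group sits on C9. The partner `[N:1]#[C:6]c1cc(F)cc(F)c1` is a benzene ring bearing the cyano group, with C6 as the cyano carbon and N1 as the cyano nitrogen. Two fluorines sit on that ring, each meta to the cyano group.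

Right side, one neutral molecule: `CC[C:9]1=[N:7][CH2:2][N:1]=[C:6]1c1cc(F)cc(F)c1`. It has a five-membered ring made of C9, N7, C2, N1 and C6, with two nitrogens in it. The new C9-C6 bond joins the carbon with the ethyl group to the carbon with the difluorophenyl ring. The new C2-N1 bond joins the methylene carbon to the nitrogen of the old cyano group. C6-N1 is drawn triple on the left and double on the right. The triple bond at N7 is likewise drawn double in the ring, and C2 is the one ring atom in neither double bond. The formal charges on N7 and C2 are gone from the drawing.

For both reaction energies the reactant side's energy is taken off the product side's: a difference between the separate, relaxed molecules of the two sides; the class is one in which two molecules become one; geometries, harmonic frequencies and energies are all computed at B3LYP-D3(BJ)/def2-SVP in the gas phase. In electronic energy the reaction energy is -64.1 kcal/mol, with zero-point energy -58.8 kcal/mol: this step's correction comes to +5.3 kcal/mol. Joining two molecules into one turns part of their free motion into vibrations; each vibration holds zero-point energy even at absolute zero, and the product side carries more of that energy: the surplus is the correction. Taking every class together, over 30,156 computed steps in which two molecules become one, none larger than 28 non-hydrogen atoms, the middle one of the corrections is +4.5 kcal/mol; four in five stay between +3.4 kcal/mol and +5.6 kcal/mol; for a similar step of a class not counted here the rule by the count of molecules says: add 4.5 kcal/mol to its electronic reaction energy; margin 1.1 kcal/mol. That margin comes from the classes counted, most of them cycloadditions, and holds less often outside them. In this one class 54 steps are counted: median correction +5.3 kcal/mol, four fifths of them between +5.0 kcal/mol and +5.9 kcal/mol; the step told here stands inside that range. The class's own rule puts the reaction energy with zero-point energy of a further step of the class at its electronic reaction energy plus 5.3 kcal/mol, margin 0.6 kcal/mol (how far that range reaches from its median: at least four in five of the counted steps stay within that margin); the margins told here describe the correction's spread, not the reaction energy's accuracy. The rule by the count of molecules, worked on this step, gives -59.6 kcal/mol where the calculation has -58.8 kcal/mol: 0.8 kcal/mol apart, inside that rule's margin of 1.1 kcal/mol. The class's rule on this step: -64.1 kcal/mol plus 5.3 kcal/mol gives -58.8 kcal/mol, which is the computed value to the tenth; of the two the class's rule lands nearer.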